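A: The step as drawn is `O=C([C@H]1[N:4](C[C@H](Cn2ccnc2[N+](=O)[O-])O)CC1)OC.[CH3:3][Cl:8]>>COC(=O)[C@@H]1CC[N@+:4]1(C[C@@H](O)Cn1ccnc1[N+](=O)[O-])[CH3:3].[Cl-:8]`. N4 sits in a four-membered ring and carries three carbons: two ring carbons and a chain carbon. The ring carbon next to N4 bears the methyl ester group. The chain bears a hydroxyl group on its second carbon and ends in a nitro-substituted imidazole ring. C3 is a methyl carbon bearing Cl8.

B: Which bonds change?

A: N4-C3 forms and C3-Cl8 breaks. In the product N4 carries a positive charge and Cl8 stands as chloride.

A: As drawn, the step is an SN2 attack on an alkyl halide by a tertiary amine.

B: What would one expect from the structures alone?

A: The forecaster reasoned that two neutral partners forming a separated pair of charges would need a costly transition state. It thought the exposed lone pair of the ring nitrogen should ease the approach to the small methyl carbon. The forecaster judged that the ester group and the chain should withdraw electron density and slightly reduce the nucleophilicity. The forecaster expected the hydroxyl group to stabilise the departing chloride and bring the barrier below that of a simple amine. The forecaster expected C3-Cl8 to be stretched beyond its normal length at the transition state. It expected N4-C3 to be substantially formed and longer than in the finished ammonium.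

B: What does the saddle point look like in the calculation?

A: The optimised structure has lengths of 1.86 Å for N4-C3 and 2.40 Å for C3-Cl8 in the transition state, with an angle N4-C3-Cl8 of 179° at the transition state. For the forming bond, the blind guess of 1.98 Å for N4-C3 at the transition state is 0.12 Å longer than the calculated value. The guess of 2.38 Å for C3-Cl8 is 0.02 Å shorter than the calculated value.

B: What stands beside those lengths on the two sides?

A: Beside them stand C3-Cl8 at 1.79 Å in the path's first minimum and N4-C3 at 1.49 Å at the path's product end.

B: Which partner gives electrons?

A: GFN2-xTB yielded charges and Wiberg bond orders. The substrate has given up charge at the saddle point, and the chloromethane has taken up charge at the transition state. The saddle point shows N4-C3 with a bond order of 0.48 in the transition structure and C3-Cl8 with a bond order of 0.43.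

B: How high does the barrier lie?

A: Energies and structures are those of a neural network potential named OrbMol v2. The zero is the complex of both partners, with gas-phase electronic energy, unless said otherwise. This step has a barrier that comes to 38.5 kcal/mol. The blind guess of 27.0 kcal/mol for the barrier lies 11.5 kcal/mol under the calculated value. One starting conformer stands behind the barrier. The potential approximates ωB97M-V/def2-TZVPD.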